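Let us put the two structures on the board and begin where the forecaster began. The forecaster thought of a migration: a formimidoyl carbon would walk from a carbon to an oxygen. Here is the reactant, `[H]/N=[CH:7]\[C:1](N)(/C=N/[H])[CH:8]=[O:4]`, and here is the product, `[H]/N=[CH:7]\[O:4]/[CH:8]=[C:1](N)\C=N\[H]`. We read the drawing together. C1 is a carbon with four substituents: an amino group, two imine carbons and the formyl carbon C8, which is doubly bonded to O4. In the product C7 hangs on O4. As for the bonds, C1-C7 breaks, C7-O4 forms, C1-C8 rises to a double bond, and C8-O4 drops to a single bond. The reacting atoms C1, C8, O4 and C7 close a ring of four atoms at the transition state.

Now the reasoning toward the barrier. The forecaster reasoned that a plain shift of this kind across a saturated framework would be very costly. It thought that the imine carbon, with its own pi system and the lone pair on its nitrogen, could migrate through in-plane orbitals, and that this should make the step cheaper. The forecaster argued that the amino group on C1 would steady positive character there while the carbon-carbon bond lengthens, and that the oxygen lone pair should attack the imine carbon readily enough. The forecaster judged that the ring of four with a stretched carbon-carbon bond would still cost a good deal, so it expected a barrier between the easy and the extreme.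

On the geometry, the forecaster expected the breaking bond to be stretched past its equilibrium value. The forming bond should, in the forecaster's view, be the shorter of the two partial bonds. It reasoned that a release of energy would pull the saddle point toward the reactant side, while the ring of four should force both partial bonds to be fairly developed. The forecaster concluded that the transition state would be central.

We turn to the calculation, geometry first. The optimised reactant has C1-C7 measuring 1.55 Å at the reactant end of the path. At the saddle point we find C1-C7 measuring 2.32 Å at the transition state. For this breaking bond, the forecast of 2.12 Å for C1-C7 came out 0.20 Å too short. The new bond to oxygen appears there as C7-O4 measuring 1.92 Å, on its way to C7-O4 measuring 1.36 Å at the product end of the path. The blind forecast of 1.92 Å for C7-O4 at the transition state came out exactly right, which counts as a hit.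

How far has each bond come? A word on the bookkeeping: bond orders are Wiberg bond orders in the IAO basis and charges are IAO charges, at B3LYP-D3(BJ)/def2-SVP. The saddle point shows a bond order of 0.24 for C1-C7 at the transition state and a bond order of 0.38 for C7-O4. Counted as progress, C1-C7 has covered 74% of the way to its product bond order, and C7-O4 has covered 36% of the way to its product bond order. The two other bonds of the ring carry a bond order of 1.24 for C1-C8 and a bond order of 1.51 for C8-O4. We also note that on average the two forming and breaking bonds stand at 55% of their change in bond order. Regarding where the saddle point sits on the path, the blind forecast that the transition state would be central holds: the transition state is central.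

What remains is the height of the climb, and we fix the convention for it: unless something else is named, an energy here is an electronic energy at ωB97M-V/def2-TZVP on geometries from B3LYP-D3(BJ)/def2-SVP in the gas phase, and a barrier is counted from the minimum at the reactant end of the path. The two ends of the path are joined by a reaction energy of 2.2 kcal/mol in electronic energy between the minima at the two ends of the path at ωB97M-V/def2-TZVP//B3LYP-D3(BJ)/def2-SVP in the gas phase. The forecaster's guess of a release of energy does not hold at this level: the product end lies above the reactant end. Between them the calculation finds a 60.5 kcal/mol barrier in electronic energy above the minimum at the reactant end of the path at ωB97M-V/def2-TZVP//B3LYP-D3(BJ)/def2-SVP in the gas phase. Against that number, the blind forecast of 31.0 kcal/mol for the barrier in electronic energy above the minimum at the reactant end of the path at ωB97M-V/def2-TZVP//B3LYP-D3(BJ)/def2-SVP in the gas phase came out 29.5 kcal/mol too low.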